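I start with what is drawn. The azide `C[Si](C)(C)[N:9]=[N+:1]=[N-:7]` carries a trimethylsilyl group on N9, and N7 is its free end with the formal negative charge. The alkene `[CH2:5]=[CH:4]COC` has a methoxymethyl group on C4, while C5 is a bare methylene end. N9-C5 forms and N7-C4 forms. With N1 in the middle, a ring of five atoms closes. C5-C4 drops to a single bond, and so does N9-N1. The product is `COC[C@@H]1CN([Si](C)(C)C)N=N1`.

Now a guess from the structures alone. The forecaster reasoned that the methoxymethyl group does nothing much for the alkene, so the climb should be that of an unactivated partner. It thought that the silyl group on N9 might help somewhat. The forecaster held that the linear azide would still have to bend. On the other side, trading one pi bond of the alkene and part of the azide's pi bonding for two sigma bonds should release energy, and the forecaster expected the azide's lost delocalization to temper that gain.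

I need an energy, so I fix the convention: what follows is electronic energy at ωB97M-V/def2-TZVP on geometries from B3LYP-D3(BJ)/def2-SVP in the gas phase wherever nothing else is named, with each barrier counted from the separated molecules. The calculation gives a barrier of 22.3 kcal/mol in electronic energy above the separated molecules at ωB97M-V/def2-TZVP//B3LYP-D3(BJ)/def2-SVP in the gas phase. On the climb: the blind forecast of 24.0 kcal/mol for the barrier in electronic energy above the separated molecules at ωB97M-V/def2-TZVP//B3LYP-D3(BJ)/def2-SVP in the gas phase came out 1.7 kcal/mol too high, which counts as a hit. For the other side the calculation gives a reaction energy of -25.3 kcal/mol in electronic energy between the separate, relaxed molecules of the two sides at ωB97M-V/def2-TZVP//B3LYP-D3(BJ)/def2-SVP in the gas phase. On that count, the blind forecast of -30.0 kcal/mol for the reaction energy in electronic energy between the separate, relaxed molecules of the two sides at ωB97M-V/def2-TZVP//B3LYP-D3(BJ)/def2-SVP in the gas phase came out 4.7 kcal/mol too low.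

One saddle point, several numbers. I walk through the kinds of energy. By the calculation, going from electronic energy to electronic energy with zero-point energy raises the barrier by 1.2 kcal/mol. The enthalpy of activation is the enthalpy of the transition state minus the enthalpy of the point from which I count. Here going from electronic energy to enthalpy moves the barrier by 0.7 kcal/mol, which counts as about the same. Then free energy: going from electronic energy to free energy (harmonic, 1 atm) raises the barrier by 13.6 kcal/mol. With the low modes treated differently, the calculation gives a barrier of 36.9 kcal/mol in free energy (low modes after Grimme, 1 atm) above the separated molecules at ωB97M-V/def2-TZVP//B3LYP-D3(BJ)/def2-SVP in the gas phase. Changing the standard state as well, I get a barrier of 35.0 kcal/mol in free energy (low modes after Grimme, 1 M) above the separated molecules at ωB97M-V/def2-TZVP//B3LYP-D3(BJ)/def2-SVP in the gas phase.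

Now the zero. I can move the starting point of the count. The calculation then gives a barrier of 25.4 kcal/mol in electronic energy above the complex of the two partners at ωB97M-V/def2-TZVP//B3LYP-D3(BJ)/def2-SVP in the gas phase. In free energy from the same zero it gives a barrier of 27.3 kcal/mol in free energy (low modes after Grimme, 1 atm) above the complex of the two partners at ωB97M-V/def2-TZVP//B3LYP-D3(BJ)/def2-SVP in the gas phase.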